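Which bonds does this step make and lose, and what stands on its reacting atoms? On the left, `C[C:5]#[N+:8][N-:6]c1ccccc1` has a methyl group on C5 and a phenyl group on N6, and `C[CH:1]=[O:4]` has a methyl group and a hydrogen on C1; on the right stands `C[C:5]1=[N:8][N:6](c2ccccc2)[C@H:1](C)[O:4]1`. As drawn, from left to right, this step is a 1,3-dipolar cycloaddition of a nitrile imine to a carbonyl group.

The nitrile imine is an open chain of three atoms: C5 is triple-bonded to N8, N8 bears a formal plus charge, and N6 bears a formal minus charge. Its partner is an aldehyde, with C1 double-bonded to O4. Two bonds form: C5-O4 closes between the carbon end of the chain and the oxygen, and N6-C1 is a new bond between the nitrogen end of the chain and the aldehyde carbon. No pair of atoms comes apart in the drawing. C5-N8 drops to a double bond, and O4-C1 drops to a single bond. The product is a five-membered ring of C5, N8, N6, C1 and O4, and neither nitrogen in it bears a formal charge. N8 carries no group outside the ring. C1 has four different neighbours in the product and is drawn with one defined configuration.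

By reaction energy is meant the difference between the separate, relaxed molecules of the two sides; the comparison is of electronic energies in the gas phase; only the level of the energy changes: the geometries are those of B3LYP-D3(BJ)/def2-SVP. This step's reaction energy is -53.8 kcal/mol at B3LYP-D3(BJ)/def2-SVP and -59.5 kcal/mol at ωB97M-V/def2-TZVP; that is a shift of -5.7 kcal/mol. Within the class, over 67 counted steps, the median shift is -5.9 kcal/mol and eight of ten fall between -7.6 kcal/mol and -4.9 kcal/mol; this step is among those counted and lies inside that span. Given a further step of the class, take 5.9 kcal/mol off its reaction energy at B3LYP-D3(BJ)/def2-SVP to estimate the one at ωB97M-V/def2-TZVP, give or take 1.7 kcal/mol, as far as that span reaches from the median; that margin is on the change of level alone. Applied to this step, the rule turns -53.8 kcal/mol into -59.7 kcal/mol (less 5.9 kcal/mol); the calculation at ωB97M-V/def2-TZVP has -59.5 kcal/mol, 0.2 kcal/mol away, inside the margin.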